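`[CH2:9]=[S+:3][O-:4].C[C:7]#[C:2]c1cccc([N+](=O)[O-])c1`

Five atoms make up the ring of the saddle point in which the bonds change: C9, S3 and O4 of the one reactant, C7 and C2 of the other, in the reaction `[CH2:9]=[S+:3][O-:4].C[C:7]#[C:2]c1cccc([N+](=O)[O-])c1>>C[C:7]1=[C:2](c2cccc([N+](=O)[O-])c2)[CH2:9][S:3][O:4]1`.

What does each reactant bring to that ring? The sulfur reactant, `[CH2:9]=[S+:3][O-:4]`, is a chain of three heavy atoms: a methylene end C9, double-bonded to S3, and S3 single-bonded to O4. As drawn, S3 bears a formal positive charge and O4 a formal negative one, and the two ends of the chain are C9 and O4. The other reactant, `C[C:7]#[C:2]c1cccc([N+](=O)[O-])c1`, brings a carbon-carbon triple bond, C2-C7. C7 carries a methyl group; C2 carries a phenyl ring with a nitro group meta to the alkyne.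

Which ends meet? The labels pair them: C9 goes to C2, the carbon with the aryl group, and O4 goes to C7, the carbon with the methyl group. C9-C2 forms and O4-C7 forms, so two new bonds join the reactants.

What becomes of the old multiple bonds? C9-S3 drops to a single bond. C2-C7, triple in the alkyne, stands as a double bond in the product. S3-O4 is drawn single on both sides of the arrow, and the formal charges drawn on S3 and O4 are gone.

What comes out? The product `C[C:7]1=[C:2](c2cccc([N+](=O)[O-])c2)[CH2:9][S:3][O:4]1` is a five-membered ring: C7 is bonded to O4 and C2, C2 to C9, C9 to S3, and S3 to O4. The methyl group stays on C7 and the nitrophenyl group stays on C2. The nitro group takes no part, as no bond at it changes.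

How high is the barrier of this step?

No structure was relaxed in a solvent: each number there rests on single points at the gas-phase geometries and is set against the gas phase; energies are electronic, at B3LYP-D3(BJ)/def2-SVP, the barrier counted from the complex of the two partners; 0.5 kcal/mol or less counts as about the same. The calculation gives a barrier of 22.4 kcal/mol in the gas phase. Acetonitrile leaves the barrier unchanged to the tenth of a kcal/mol in the conductor-like model and lowers it by 1.1 kcal/mol in SMD: the first counts as about the same as in the gas phase. Toluene leaves the barrier unchanged to the tenth of a kcal/mol in the conductor-like model and lowers it by 1.1 kcal/mol in SMD: the first counts as about the same as in the gas phase. Between the two solvents in the conductor-like model the barrier differs by 0.0 kcal/mol, which counts as about the same.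

By charge is meant the IAO charge. The labelled atoms are C9, S3 and O4 of the sulfur reactant and C2 and C7 of the alkyne; at them C9-C2 and O4-C7 form, C9-S3 drops to a single bond and C2-C7 drops to a double bond. Signs aside, the labelled atoms bear 0.33 e less charge at the transition state than at the reactant end of the path. Take 100 steps computed alike whose labelled atoms bear over 0.10 e less charge, signs aside, at the transition state: acetonitrile in the conductor-like model lowers the barrier in 31 of them, leaves it about the same in 35 and raises it in 34; this step is among the 35 with about the same barrier; in SMD acetonitrile lowers this step's barrier.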